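`CC(C)[C:3]#[CH:9].Cl[B:1](Cl)[Cl:7]>>CC(C)/[C:3](=[CH:9]/[B:1](Cl)Cl)[Cl:7]`

`FC(F)(F)[C:3]#[CH:9].Cl[B:1](Cl)[Cl:7]>>FC(F)(F)/[C:3](=[CH:9]/[B:1](Cl)Cl)[Cl:7]`

The two reactions shown share their class: either one, taken from left to right as drawn, is a haloboration of an alkyne, boron and the halogen adding to one side over four centres.

A single group separates the two structures: where the isopropyl member has an isopropyl group on C3, the trifluoromethyl member has a trifluoromethyl group. On the left-hand side of each reaction stand two separate molecules. One is an alkyne whose triple bond joins C3 to C9, with a hydrogen on C9 and the varied group on C3; the other is boron trichloride, with B1 carrying three chlorine atoms, among them Cl7. On the right-hand side of each stands one molecule, an alkene with Cl7 on C3 and, on C9, B1 with its two other chlorine atoms. In both members the right-hand side has two bonds that the left-hand side lacks, C9-B1 and C3-Cl7, and B1-Cl7 is gone. C9-C3, a triple bond on the left-hand side, is a double bond on the right-hand side. The varied group stands directly on C3 on both sides, and C3 is an atom whose bonds change. On the right-hand side, Cl7 shares C3 with the group, and C3 and C9 lie between the group and B1.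

The same structures, those optimised at B3LYP-D3(BJ)/def2-SVP, are used at both levels; neither the kind of energy nor the medium changes: each number is an electronic reaction energy in the gas phase; one definition serves both members: right-hand side less left-hand side, taken between the separate, relaxed molecules of the two sides; lower means further towards the negative; at 1.0 kcal/mol or less apart, two reaction energies are too close to call.

Taken at B3LYP/def2-SVP, the reaction energy is -17.7 kcal/mol in the isopropyl member's case and -19.6 kcal/mol in the trifluoromethyl member's; the difference comes to 1.9 kcal/mol, and the lower value belongs to the trifluoromethyl member.

The reaction energies at B3LYP-D3(BJ)/def2-SVP are -24.3 kcal/mol (the isopropyl member) and -25.0 kcal/mol (the trifluoromethyl member); the two differ by 0.7 kcal/mol: too close to call.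

The trifluoromethyl member's reaction energy less the isopropyl member's equals the energy of an exchange on paper, in which the trifluoromethyl member's reaction runs forwards and the isopropyl member's backwards.

As the level changes, the isopropyl member's reaction energy shifts by -6.6 kcal/mol, the trifluoromethyl member's by -5.4 kcal/mol; the difference was -1.9 kcal/mol and becomes -0.7 kcal/mol: a change of 1.2 kcal/mol.

For 33 pairs from 38 reactions of the class, this change of level shifts a reaction energy by 6.6 kcal/mol and the difference within a pair by 1.2 kcal/mol, median sizes; in eight pairs out of ten the difference changes by at most 1.8 kcal/mol; a lower member is named at B3LYP/def2-SVP in 25 pairs; at B3LYP-D3(BJ)/def2-SVP that member stays lower in 21, gives way in none, and the call is too close in 4; this pair is part of that count.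

Given a further pair from this class, estimate the difference at B3LYP-D3(BJ)/def2-SVP by the one at B3LYP/def2-SVP; eight times out of ten the two lie within 1.8 kcal/mol; the lower member stays the lower in 21 of 25 pairs that can be ranked; for a single reaction energy the median shift is 6.6 kcal/mol, two times the difference's 1.2 kcal/mol or more; the 1.8 kcal/mol reflects how the differences scatter, not how accurate either level is.

For this pair the rule is off by 1.2 kcal/mol, a miss within the 1.8 kcal/mol that covers eight pairs in ten; the ranking that can be given at B3LYP/def2-SVP, with the trifluoromethyl member lower, is too close to call at B3LYP-D3(BJ)/def2-SVP.

How often such an estimate holds was counted on some computed cases of the class; for further cases it may hold less often.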